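What can be read from the drawing alone? The reactant `O=[c:5]1[nH][cH:3][cH:1][o:8]1` is a five-membered ring. C5 carries an exocyclic carbonyl oxygen and sits between the ring nitrogen, which bears a hydrogen, and the ring oxygen O8. C3 is bonded to that same nitrogen and to C1, and C1 is bonded to O8. The product `O=[C:5]1N[CH:3]1[CH:1]=[O:8]` is a three-membered ring of C5, the nitrogen and C3, with a formyl group made of C1 and O8 hanging on C3. So two bonds are redrawn outright: C5-C3 forms and C5-O8 breaks. Beside them, C1-O8 rises to a double bond and C1-C3 drops to a single bond. The four reacting atoms C5, C3, C1 and O8 make up a ring of four at the transition state.

What would one expect from this, with no number at hand? The forecaster reasoned that the cyclic delocalization of the reactant would be given up for a small ring. It judged that the product should therefore lie high, and it expected a transition state late on the path. The forecaster held that C5-O8 would be the weak link of the ring. It reasoned that C5 could reach C3 only once it had swung toward that carbon. The breaking was thus expected to come ahead of the closing. The forecaster pictured a phase of breaking and then a phase of forming, so it expected a path in two stages through one transition state. For the barrier it expected the cost of a strong ring bond cut with nothing given back.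

Each of these needs its own check. Two conventions have to be fixed beforehand. For the bonds, by bond order is meant the Wiberg bond order in the IAO basis, by charge the IAO charge. For the energies, the level is B3LYP-D3(BJ)/def2-SVP in the gas phase and the energies are given in electronic energy, unless something else is named; a barrier is counted from the minimum at the reactant end of the path.

Where do the two redrawn bonds stand near the reactant end of the stretch? The calculation gives a point to look at: at 27% of the stretch of the path in which the bonds change the electronic energy at B3LYP-D3(BJ)/def2-SVP in the gas phase is 51.1 kcal/mol above the minimum at the reactant end of the path, with C5-C3 at 2.23 Å (bond order 0.02), C5-O8 at 1.93 Å (0.47). The thing to watch next is the distance between C5 and C3 on the far side of the summit, and what remains between C5 and O8 there. In the calculation, at 76% of that stretch the energy is 59.5 kcal/mol, with C5-C3 at 1.95 Å (bond order 0.39), C5-O8 at 2.58 Å (0.07).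

Which bond goes ahead of the other, then? On the sequence: the blind forecast that C5-O8 would change before C5-C3 along the path holds: along the path C5-O8 changes before C5-C3. Does that sequence split the path into separate phases? On the shape of the path: the forecast that the path would run in two stages does not hold: along the path the bonds change in one stage.

Where on this stretch does the summit lie? According to the calculation, the transition state lies at 56% of the stretch of the path in which the bonds change. On its position: the blind forecast that the transition state would be late does not hold: judged by how far the bond changes have come, the transition state is central.

How high is the summit? The path's own top corresponds to a barrier of 61.9 kcal/mol in electronic energy above the minimum at the reactant end of the path at B3LYP-D3(BJ)/def2-SVP in the gas phase. A second energy evaluation on the same geometries gives a barrier of 63.0 kcal/mol in electronic energy above the minimum at the reactant end of the path at ωB97M-V/def2-TZVP//B3LYP-D3(BJ)/def2-SVP in the gas phase. On the height: the blind forecast of 63.0 kcal/mol for the barrier in electronic energy above the minimum at the reactant end of the path at B3LYP-D3(BJ)/def2-SVP in the gas phase came out 1.1 kcal/mol too high, which counts as a hit.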